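How high is the barrier of the step `O=c1o[cH:9][cH:2][cH:1][cH:5]1.O=C[C:8](F)=[CH2:7]>>O=C[C@@:8]1(F)[C@@H:9]2OC(=O)[C@@H:5]([CH:1]=[CH:2]2)[CH2:7]1` at each level of theory when all the levels share one set of structures?

Two bonds have to be made, C5-C7 and C9-C8, and the drawing shows none that breaks outright. C7-C8 drops to a single bond. C5-C1 drops to a single bond, C2-C9 drops to a single bond, and C1-C2 rises to a double bond. In the ring of the first reactant, C9 is bonded to the ring oxygen and C5 to the carbonyl carbon. C8 carries the fluorine and the aldehyde group, and C7 is the methylene end. The step drawn here, read from left to right, is a Diels-Alder reaction of a 2-pyrone with an alkene. At the saddle point, the carbonyl group conjugated with the alkene's reacting double bond is s-cis to that bond. The saddle point and the minima on both sides were optimised at B3LYP-D3(BJ)/def2-SVP, and every other level is a single point on those geometries.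

What barrier does each level give on these structures? What reaction energy? How far does each barrier stand from the one at the level of the geometry?

The setting, unless another is named: electronic energy, B3LYP-D3(BJ)/def2-SVP, the gas phase, with a barrier measured from the separated molecules. The level of the geometry returns a barrier that comes to 13.9 kcal/mol in electronic energy above the separated molecules at B3LYP-D3(BJ)/def2-SVP in the gas phase. The first single point brings a barrier that comes to 14.9 kcal/mol in electronic energy above the separated molecules at M06-2X/6-31G(d)//B3LYP-D3(BJ)/def2-SVP in the gas phase. The second brings a barrier that comes to 16.1 kcal/mol in electronic energy above the separated molecules at M06-2X/6-311+G(d,p)//B3LYP-D3(BJ)/def2-SVP in the gas phase. The third brings a barrier that comes to 13.8 kcal/mol in electronic energy above the separated molecules at PBE0-D3(BJ)/def2-TZVP//B3LYP-D3(BJ)/def2-SVP in the gas phase. The fourth brings a barrier that comes to 21.0 kcal/mol in electronic energy above the separated molecules at ωB97X-D/def2-TZVP//B3LYP-D3(BJ)/def2-SVP in the gas phase.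

Now the reaction energies, in the same sequence. The level of the geometry returns a -22.6 kcal/mol reaction energy in electronic energy between the separate, relaxed molecules of the two sides at B3LYP-D3(BJ)/def2-SVP in the gas phase. The first single point brings a -30.6 kcal/mol reaction energy in electronic energy between the separate, relaxed molecules of the two sides at M06-2X/6-31G(d)//B3LYP-D3(BJ)/def2-SVP in the gas phase. The second brings a -28.2 kcal/mol reaction energy in electronic energy between the separate, relaxed molecules of the two sides at M06-2X/6-311+G(d,p)//B3LYP-D3(BJ)/def2-SVP in the gas phase. The third brings a -28.0 kcal/mol reaction energy in electronic energy between the separate, relaxed molecules of the two sides at PBE0-D3(BJ)/def2-TZVP//B3LYP-D3(BJ)/def2-SVP in the gas phase. The fourth brings a -24.3 kcal/mol reaction energy in electronic energy between the separate, relaxed molecules of the two sides at ωB97X-D/def2-TZVP//B3LYP-D3(BJ)/def2-SVP in the gas phase.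

That leaves the shifts of the barrier, taken one single point at a time. For the first, in electronic energy in the gas phase, the change from B3LYP-D3(BJ)/def2-SVP to M06-2X/6-31G(d)//B3LYP-D3(BJ)/def2-SVP moves the barrier, counted from the separated molecules, by 1.0 kcal/mol: the two values count as about the same. For the second, in electronic energy in the gas phase, the change from B3LYP-D3(BJ)/def2-SVP to M06-2X/6-311+G(d,p)//B3LYP-D3(BJ)/def2-SVP raises the barrier, counted from the separated molecules, by 2.2 kcal/mol. For the third, in electronic energy in the gas phase, the change from B3LYP-D3(BJ)/def2-SVP to PBE0-D3(BJ)/def2-TZVP//B3LYP-D3(BJ)/def2-SVP moves the barrier, counted from the separated molecules, by 0.1 kcal/mol: the two values count as about the same. For the fourth, in electronic energy in the gas phase, the change from B3LYP-D3(BJ)/def2-SVP to ωB97X-D/def2-TZVP//B3LYP-D3(BJ)/def2-SVP raises the barrier, counted from the separated molecules, by 7.1 kcal/mol.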